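Which bonds, between which named atoms, are new and which are gone in this step, and how does the step stand in its class?

In `N#Cc1ccc([N+:5](=[CH2:4])[CH-:7]/[CH:8]=[CH:10]\[CH3:9])cc1>>N#Cc1ccc([N:5]([CH3:4])/[CH:7]=[CH:8]\[CH:10]=[CH2:9])cc1`, H9 sits on C9, a methyl carbon bonded to C10, and C4 is a methylene carbon double-bonded to N5. As drawn, from left to right, this step is a [1,6] shift of hydrogen from a methyl group, cis to the dipole on the far carbon of the vinyl group, to the methylene end of a vinyl azomethine ylide, giving an N-methyl-1-aminodiene.

The reactant is a neutral molecule with two formal charges: N5 bears the positive charge, and C7, bonded to N5 and to C8, bears the negative one. N5 also carries a benzene ring with a cyano group para to it. A double bond joins C8 and C10. The product has no formal charges: N5 is an amine nitrogen with three single bonds, to the ring, to C7 and to C4, now a methyl carbon. On the product side the H9-C4 bond is new and the H9-C9 bond is gone: H9 passes from C9 to C4. C9-C10 rises to a double bond, and C9 becomes the methylene end of the chain. C8-C7 rises to a double bond. C10-C8 drops to a single bond, and N5-C4 drops to a single bond.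

One set of geometries, optimised at B3LYP-D3(BJ)/def2-SVP, serves both levels; electronic energies in the gas phase are used throughout; a reaction energy is the difference between the reactant and the product, each at its lowest located minimum. The reaction energy of this step is -31.4 kcal/mol at M06-2X/def2-TZVP, -32.2 kcal/mol at ωB97M-V/def2-TZVP: a shift of -0.8 kcal/mol. Within the class, over 127 counted steps, the median shift is -1.7 kcal/mol and eight of ten fall between -2.6 kcal/mol and -1.0 kcal/mol; this step is among those counted and lies over that span. Given a further step of the class, take 1.7 kcal/mol off its reaction energy at M06-2X/def2-TZVP to estimate the one at ωB97M-V/def2-TZVP, usually to within 0.9 kcal/mol (how far that span reaches from its median); that margin is on the change of level alone; 0.9 kcal/mol of margin on a median of 1.7 kcal/mol is more than half: what carries to a further step is the direction of the shift more than its size. This step by the rule: -31.4 kcal/mol less 1.7 kcal/mol comes to -33.1 kcal/mol; at ωB97M-V/def2-TZVP the calculation gives -32.2 kcal/mol; the difference, 0.9 kcal/mol, is inside the margin; taken over unchanged, the value at M06-2X/def2-TZVP would lie 0.8 kcal/mol from the one at ωB97M-V/def2-TZVP: closer than the rule's estimate; since the margin is the span's longer side, a step beyond the end nearer the median can still lie inside it.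

How often such an estimate holds was counted on some computed cases of the class; for further cases it may hold less often.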